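How high is the barrier of the step `N(/C=C1\C(=O)N=C2N(C1=O)C=CC(=C2)C)([C:3]([O:7][C:6](C)([CH3:4])C)=[O:2])c1cc(C)ccn1>>c1(N(/C=C2\C(N=C3C=C(C)C=CN3C2=O)=O)[C:3](=[O:7])[OH:2])nccc(C)c1.[C:6](C)(C)=[CH2:4]`, and how long are O2-H4 and O7-C6 at its transition state?

The forecaster could see the structures and which bonds change, and it could see no number of the calculation. As drawn, C3 carries O2 and O7, O7 is bonded to the tertiary carbon C6, and C6 bears the methyl carbon C4. Between the two sides of the drawing, O2-H4 forms, O7-C6 breaks and C4-H4 breaks. C3-O2 falls to a single bond, C3-O7 becomes a double bond, and C6-C4 turns into a double bond. This is a loss of isobutene from a tert-butyl carbamate.

The forecaster reasoned that O2 would act as an internal base and would take H4 from C4 while O7-C6 would break. The forecaster pictured a strongly polarised transition state, like a tert-butyl cation against a carbamate anion in a tight ion pair. The forecaster expected the tertiary centre to stabilise this positive charge, so cleavage of O7-C6 should run ahead of the proton transfer. The forecaster expected a quite asynchronous transition state, with a long O7-C6 distance and with H4 partly bound to O2.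

The nitrogen lone pair should be drawn into the electron-poor acceptor on the bicyclic unit and into the pyridyl ring. This should make the carbamate a better leaving group and should lower the barrier. The same delocalisation should make O2 slightly less basic, but leaving group ability should be the stronger factor. A carbamate activated in this way should have a barrier below that of a simple tert-butyl ester. Freezing a few rotors should cost a little entropy, and the loosening of the breaking bond should largely compensate.

The neural network potential OrbMol v2 provided the structures and energies. The potential aims to copy ωB97M-V in def2-TZVPD. The electronic energies were corrected by a small network taught on related steps at the potential's target DFT level. Numbers mean gas-phase free energy (low modes after Grimme, 298 K, 1 atm), measured from the starting minimum.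

The computation gives a barrier that comes to 31.0 kcal/mol. The blind guess of 33.0 kcal/mol for the barrier lies 2.0 kcal/mol over the calculated value. The reaction itself comes with a 7.5 kcal/mol reaction energy from one end of the path to the other, with the products still together as one complex. A single starting conformer stands behind the barrier.

Now the bonds. Wiberg bond orders stem from GFN2-xTB. The reactant has C4-H4 at 1.09 Å at the path's reactant end. The optimised saddle point shows C4-H4 at 1.22 Å at the saddle point and a bond order of 0.57 for C4-H4. Around the carbamate carbon and the alkene carbons, the same structure shows a bond order of 1.43 for C3-O2, a bond order of 1.57 for C3-O7 and a bond order of 1.38 for C6-C4.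

The breaking carbon-oxygen bond comes next. The reactant shows O7-C6 measuring 1.47 Å at the reactant end. The transition state shows a bond order of 0.09 for O7-C6 at the transition state and an O7-C6 distance of 2.41 Å at the transition state. The forecast of 2.40 Å for O7-C6 is 0.01 Å shorter than the calculated value.

The remaining bond is the new one to hydrogen. The product has an O2-H4 separation of 0.98 Å at the path's end. The transition state has a bond order of 0.21 for O2-H4 at the transition state and an O2-H4 distance of 1.50 Å at the transition state. The guess of 1.35 Å for O2-H4 is 0.15 Å shorter than the calculated value. Thermal terms stem from the uncorrected potential.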